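`CC(=O)OC[C:9]#[C:1][CH2:4][B:7]1OCCO1.[CH2:3]=[O:2]`

Six atoms make up the ring in which the bonds change: B7, O2, C3, C9, C1 and C4, in that sequence around the ring. The step as drawn is `CC(=O)OC[C:9]#[C:1][CH2:4][B:7]1OCCO1.[CH2:3]=[O:2]>>CC(=O)OC[C:9](=[C:1]=[CH2:4])[CH2:3][O:2][B:7]1OCCO1`. The step drawn here, read from left to right, is a propargylboration of an aldehyde, in which the far end of the triple bond takes the carbonyl carbon over a ring of six. Partner A is `CC(=O)OC[C:9]#[C:1][CH2:4][B:7]1OCCO1`, which bears C1, C4, B7 and C9, and partner B is `[CH2:3]=[O:2]`, which bears O2 and C3.

Start with the structures. In partner A, B7 is bonded to the methylene carbon C4, and C4 is joined to C1 of the triple bond C9-C1. The other end of that triple bond, C9, carries a methylene group bearing the ester group. B7 also belongs to a five-membered ring with two oxygens. Partner B is the plain carbonyl, with O2 double-bonded to C3.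

Two bonds form, C9-C3 and B7-O2, and one breaks, C4-B7. O2-C3 drops to a single bond, C1-C4 rises to a double bond, and the triple bond C9-C1 ends up as a double bond. Charges are IAO charges and bond orders are Wiberg bond orders in the IAO basis, at B3LYP-D3(BJ)/def2-SVP. How far has each of these bonds come at the transition state, and does the bond to oxygen run ahead of the bond between the carbons?

The path opens with C4-B7 at 1.58 Å at the reactant end of the path. The optimised saddle point has lengths of 2.21 Å for C9-C3 and 1.53 Å for B7-O2 and 1.74 Å for C4-B7 at the transition state. The two new bonds settle at C9-C3 at 1.52 Å at the product end of the path and B7-O2 at 1.35 Å.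

Now the progress of each bond. B7-O2 has made 61% of its change in bond order at the transition state, while C9-C3 has made 30% of its change in bond order. For the breaking bond, C4-B7 has made 29% of its change in bond order. Along the path B7-O2 changes before C9-C3, and along the path C4-B7 lags behind B7-O2. The carbon chain of partner A is changing in the same step, with C9-C1 with a bond order of 2.42 at the transition state and C1-C4 with a bond order of 1.25, and the carbonyl of partner B stands at O2-C3 with a bond order of 1.45. On average the three forming and breaking bonds stand at 40% of their change in bond order, and the saddle point is central. Along the path the bonds change in one stage.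

Which partner gives electrons? Partner B has given up 0.11 e of charge at the transition state, and partner A has taken up 0.11 e of charge at the transition state. On the orbital side, the gap from the HOMO of partner B to the LUMO of partner A at B3LYP-D3(BJ)/def2-SVP, 7.7 eV, is larger than the gap from the HOMO of partner A to the LUMO of partner B at B3LYP-D3(BJ)/def2-SVP, 5.5 eV.

Now the energies: unless the sentence names something else, read every energy as enthalpy at ωB97M-V/def2-TZVP on geometries from B3LYP-D3(BJ)/def2-SVP in the gas phase and every barrier as measured from the complex of the two partners. What does it cost to bend each partner into shape? The electronic distortion energy of partner A at B3LYP-D3(BJ)/def2-SVP in the gas phase, 40.3 kcal/mol, is larger than that of partner B, 7.8 kcal/mol. Against that cost stands an electronic interaction energy of -52.3 kcal/mol between the two distorted partners at the transition state at B3LYP-D3(BJ)/def2-SVP in the gas phase.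

How high is the climb? The calculation gives a 10.5 kcal/mol barrier in enthalpy above the complex of the two partners at ωB97M-V/def2-TZVP//B3LYP-D3(BJ)/def2-SVP in the gas phase. And where does the step end? In the calculation, it closes with a reaction energy of -35.9 kcal/mol in enthalpy between the minima at the two ends of the path at ωB97M-V/def2-TZVP//B3LYP-D3(BJ)/def2-SVP in the gas phase.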